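`C[c:2]1c(=O)o[cH:6][cH:3][cH:4]1.c1csc([C:9]#[CH:5])c1`

Bonds to make: C2-C5 and C6-C9, two new carbon-carbon bonds, in the reaction `C[c:2]1c(=O)o[cH:6][cH:3][cH:4]1.c1csc([C:9]#[CH:5])c1>>C[C@@:2]12C(=O)O[C@@H:6]([CH:3]=[CH:4]1)[C:9](c1cccs1)=[CH:5]2`. As drawn, from left to right, this step is a Diels-Alder reaction of a 2-pyrone with an alkyne. On the left stands the pyrone `C[c:2]1[cH:4][cH:3][cH:6]oc1=O`, a six-membered ring with one ring oxygen and a carbonyl carbon next to that oxygen. C2 carries a methyl group and is bonded to the carbonyl carbon. C6 carries one hydrogen and is bonded to the ring oxygen. C4 and C3 are the two ring carbons between C2 and C6, each with one hydrogen. The alkyne `[CH:5]#[C:9]c1cccs1` is a terminal one: C5 carries a hydrogen, and C9 carries a thiophene ring, attached through the ring carbon next to sulfur. On the right stands `C[C@:2]12[CH:4]=[CH:3][C@H:6](OC1=O)[C:9](c1cccs1)=[CH:5]2`, a bicycle with two bridgehead carbons and three bridges of two atoms each. C2 and C6 are the bridgeheads; the bridges are the carbonyl carbon with the ring oxygen, C4 with C3, and C5 with C9. The methyl-bearing C2 is bonded to C5, the alkyne end with the hydrogen, and C6 is bonded to C9, the end with the thiophene ring. No bond is gone outright as drawn. C5-C9 is a triple bond in the alkyne and a double bond in the product. Written with localised double bonds, the pyrone has C2-C4 and C3-C6 double: each drops to a single bond, and C4-C3 rises to a double bond. C2 has four carbon neighbours in the product: the methyl carbon, the carbonyl carbon, C4 and C5. C6 has C3, C9, the ring oxygen and its hydrogen. By reaction energy is meant the difference between the separate, relaxed molecules of the two sides; the geometries come from B3LYP-D3(BJ)/def2-SVP and stay the same at both levels; all energies are electronic energies in the gas phase. For this step the calculation gives a reaction energy of -36.0 kcal/mol at B3LYP-D3(BJ)/def2-SVP and of -29.5 kcal/mol at B3LYP-D3(BJ)/def2-TZVP: the reaction energy shifts by +6.5 kcal/mol. Over 389 counted steps of this class, the same change of level shifts the reaction energy by +7.0 kcal/mol in the median, by +6.3 kcal/mol to +8.0 kcal/mol in eight of ten; among those counted, this step lies inside that span. For a further step of this class, add 7.0 kcal/mol to the value at B3LYP-D3(BJ)/def2-SVP, and the result estimates its reaction energy at B3LYP-D3(BJ)/def2-TZVP, give or take 1.0 kcal/mol, that span's farthest reach from its median; the margin is on the shift between the two levels alone, not on how accurate either level is. On this step: -36.0 kcal/mol plus 7.0 kcal/mol gives -29.0 kcal/mol; at B3LYP-D3(BJ)/def2-TZVP the calculation gives -29.5 kcal/mol; the difference, 0.5 kcal/mol, is inside the margin. This step's reaction energy is better taken from ωB97M-V/def2-TZVP, which on the same geometries gives -38.6 kcal/mol.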